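Which bonds change in `Brc1ccc(C[C:5]#[CH:3])cc1.C[B:4](Cl)[Cl:7]>>C[B:4](Cl)/[C:5](Cc1ccc(Br)cc1)=[CH:3]\[Cl:7]`, and what does this step come to?

Start with the bonds that have to be made and broken: C5-B4 and C3-Cl7 are new on the product side, and B4-Cl7 is gone. The step drawn here, read from left to right, is a haloboration of an alkyne, boron and the halogen adding to one side over four centres. Now take the molecules one at a time. On the left stands `[CH:3]#[C:5]Cc1ccc(Br)cc1`, a terminal alkyne whose triple bond runs between C5 and C3. C3 is the terminal carbon and bears one hydrogen, while C5 bears the methylene of a benzyl group, with bromine para to that methylene on the ring. The second reactant is `C[B:4](Cl)[Cl:7]`, dichloro(methyl)borane, in which B4 bears two chlorines; Cl7 is the one that ends up on carbon. On the right stands `C[B:4](Cl)/[C:5](=[CH:3]\[Cl:7])Cc1ccc(Br)cc1`, an alkenylborane. C5-C3 is a double bond there, as drawn. Each carbon of the alkyne receives one new bond, and both new partners come from the same boron molecule: the internal carbon C5 receives B4, and the terminal carbon C3 receives Cl7. Across the double bond, the benzyl group on C5 stands trans to Cl7. B4 bears one chlorine on this side, where it bore two on the left.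

A reaction energy here is the product side's energy less the reactant side's, taken between the separate, relaxed molecules of the two sides; a single level serves throughout, B3LYP-D3(BJ)/def2-SVP in the gas phase, for geometries and harmonic frequencies too; throughout this class two molecules become one. The correction of this step is +2.9 kcal/mol: its reaction energy is -19.4 kcal/mol in electronic energy and -16.5 kcal/mol with zero-point energy. The correction is a change in zero-point energy, the energy that every vibration keeps even at absolute zero: two molecules end as one, so free motion has turned into further vibrations, and the product side holds more zero-point energy. Leaving the class aside and counting all 22,029 computed steps in which two molecules become one, none larger than 28 non-hydrogen atoms, around a median of +4.5 kcal/mol, four in five of the corrections lie from +3.4 kcal/mol to +5.6 kcal/mol; where no class is known, add 4.5 kcal/mol to the electronic reaction energy and keep a margin of 1.1 kcal/mol. That margin comes from the classes counted, most of them cycloadditions, and holds less often outside them. In this one class 62 steps are counted: median correction +2.7 kcal/mol, four fifths of them between +2.4 kcal/mol and +3.1 kcal/mol; this step's own correction lies inside that range. For a further step of the class: add 2.7 kcal/mol to its electronic reaction energy to obtain the one with zero-point energy; margin 0.4 kcal/mol (how far that range reaches from its median); both margins are on the correction between the two kinds of energy, neither on the level's own error. For this step the count of molecules alone leads to -14.9 kcal/mol, the calculation to -16.5 kcal/mol: a gap of 1.6 kcal/mol, outside the count's margin of 1.1 kcal/mol. With the class's median instead, -19.4 kcal/mol plus 2.7 kcal/mol makes -16.7 kcal/mol, 0.2 kcal/mol away from the computed -16.5 kcal/mol, inside the class's margin of 0.4 kcal/mol; the nearer estimate is the class's.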